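On the left of `COc1cccc([C:4]2=[CH:1][C@H:3](C)[S:5](=O)(=O)[CH2:9]2)c1>>COc1cccc([C:4](/[CH:1]=[CH:3]\C)=[CH2:9])c1.O=[S:5]=O`, C3 carries a methyl group and one hydrogen and is a stereocentre, and C4 carries a benzene ring with a methoxy group meta to the point of attachment. C1 has one hydrogen and C9 has two. S5 bears two oxygens, each by a double bond, and is joined to C3 and to C9. The starting material is a five-membered ring of four carbons and one sulfur. Inside that ring, C4 and C1 share the one carbon-carbon double bond, and C4 is also joined to C9. The reaction opens this ring by taking out the sulfur with its two oxygens: C3-S5 and C9-S5 break, and S5 leaves as sulfur dioxide. In the carbon chain, C1-C4 drops to a single bond, C3-C1 rises to a double bond and C4-C9 rises to a double bond. The organic product is an open-chain diene. C9 is now a terminal methylene group on C4, and C3 now bears its methyl group and one hydrogen on a double bond, with the methyl group and C4 on the same side of it, and is no longer a stereocentre.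

Of this reaction's class 35 reactions are computed by us and summarised on a card (the numbers of one class's reactions, counted together); each is, as drawn, a cheletropic loss of sulfur dioxide from a 3-sulfolene to a diene; they all start from a 3-sulfolene with a methyl group on a saturated ring carbon and a group on a double-bond carbon; of each the card counts the path that forms the new stereogenic double bond in the (Z) form. What changes across the card's reactions: the group on the double-bond carbon farther from the methyl group; apart from that they are drawn alike. Electronic energies throughout, at ωB97M-V/def2-TZVP//B3LYP-D3(BJ)/def2-SVP in the gas phase; barriers are measured from the minimum at the reactant end of the path. With 37.7 kcal/mol as their median, eight of ten of the card's barriers fall between 36.5 kcal/mol and 39.0 kcal/mol. The card's test on itself: each member is left out in turn and given the median of the others; the mean absolute error is 0.9 kcal/mol, and 94% of the estimates lie within two kcal/mol. Left out in its turn, this reaction is given 37.7 kcal/mol. Computed, this reaction's barrier comes to 37.3 kcal/mol. Against the card's middle eight tenths this barrier lies inside the span. By 0.4 kcal/mol the estimate is too high: a miss smaller than the card's mean error, 0.9 kcal/mol. The two breaking bonds go by length on the card: the shorter of each reaction with the shorter ones, the longer with the longer; at the saddle point, the shorter breaking bond (C9-S5 here): between 2.16 Å and 2.30 Å in eight of ten of the card's reactions, 2.24 Å by the card's estimate, 2.15 Å in the calculation; the longer breaking bond (C3-S5 here): between 2.42 Å and 2.52 Å in eight of ten of the card's reactions, 2.46 Å by the card's estimate, 2.52 Å in the calculation.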